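Bonds to make in `COC(=O)C[C:8]#[N+:5][S-:9].CC/[CH:4]=[N:6]/C>>CC[C@@H:4]1[C:8](CC(=O)OC)=[N:5][S:9][N:6]1C`: C8-C4 and S9-N6. No drawn bond breaks outright. C4-N6 drops to a single bond, and C8-N5 is drawn triple on the left and double on the right. As drawn, from left to right, this step is a 1,3-dipolar cycloaddition of a nitrile sulfide to an imine. This way round is one of two ways in which these two partners could add; calculation alone does not settle which way such partners take in an experiment. Partner A is `COC(=O)C[C:8]#[N+:5][S-:9]`, which bears N5, C8 and S9, and partner B is `CC/[CH:4]=[N:6]/C`, which bears C4 and N6.

Now the groups. C8 carries a methylene end that leads on to the methyl ester group, and that chain stays untouched in the drawing. C4 carries an ethyl group and one hydrogen, and N6 carries a methyl group. N5 and S9 have no substituents at all. The product is a five-membered ring with two carbons, two nitrogens and one sulfur.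

Open points to chase. Do the two new bonds come in one go, or does an intermediate sit on the way? How long are they at the saddle point, and how far has each come? Which partner gives electrons? What does it cost to bend each partner into shape? How high is the barrier, and where does the step end?

Taking these in turn, along the path the bonds change in one stage. The optimised structure has 2.10 Å for C8-C4 and 2.60 Å for S9-N6 at the transition state. For comparison, the calculation has C8-C4 at 1.54 Å at the product end of the path and S9-N6 at 1.75 Å.

Bond orders next. Charges are IAO charges and bond orders are Wiberg bond orders in the IAO basis, at B3LYP-D3(BJ)/def2-SVP. For the new ring bonds, C8-C4 stands at 37% of its change in bond order at the transition state, and S9-N6 stands at 29% of its change in bond order. The two forming bonds have made 33% of their change in bond order on average. The saddle point is early. The two old multiple bonds sit at a bond order of 2.09 for C8-N5 at the transition state and a bond order of 1.59 for C4-N6.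

Energies from here. Unless something else is named, barriers are counted from the separated molecules and given in electronic energy, in the gas phase, at ωB97M-V/def2-TZVP//B3LYP-D3(BJ)/def2-SVP. Which partner gives electrons? Start from the frontier orbitals, where the gap from the HOMO of partner A to the LUMO of partner B at B3LYP-D3(BJ)/def2-SVP, 5.8 eV, is smaller than the gap from the HOMO of partner B to the LUMO of partner A at B3LYP-D3(BJ)/def2-SVP, 6.2 eV. On the atoms, S9 shows a charge of -0.13 e on S9 at the reactant end of the path, then a charge of 0.10 e on S9 at the transition state. N6 shows a charge of -0.28 e on N6 at the reactant end of the path, then a charge of -0.28 e on N6 at the transition state.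

Now the price of bending the partners into shape, set against what they get back from each other. The 20.6 kcal/mol of electronic energy to distort partner A, the 9.3 kcal/mol of electronic energy to distort partner B and the electronic interaction energy of -19.4 kcal/mol between them add up to the barrier of 10.5 kcal/mol in electronic energy above the separated molecules at B3LYP-D3(BJ)/def2-SVP in the gas phase.

The barrier to remember for this step: the calculation puts it at a 16.3 kcal/mol barrier at ωB97M-V/def2-TZVP//B3LYP-D3(BJ)/def2-SVP in the gas phase, in electronic energy, above the separated molecules. The end of the step comes with a -40.7 kcal/mol reaction energy at ωB97M-V/def2-TZVP//B3LYP-D3(BJ)/def2-SVP in the gas phase, in electronic energy, between the separate, relaxed molecules of the two sides.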